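In `CC(=O)[C:7](C)=[N+:8]=[N-:4].[CH:6]#[CH:1]>>CC(=O)[C@@:7]1(C)[N:8]=[N:4][CH:1]=[CH:6]1`, the bonds to be made are C7-C6 and N4-C1, and none is to be broken outright. As drawn, from left to right, this step is a 1,3-dipolar cycloaddition of a diazo compound to an alkyne.

Beside the two new bonds, C7-N8 drops to a single bond and C6-C1 drops to a double bond. N8-N4 is drawn as a double bond on both sides of the arrow, with formal charges on N8 and N4 in the diazo compound alone.

The diazo compound `CC(=O)[C:7](C)=[N+:8]=[N-:4]` offers a chain of three reacting atoms, C7, N8 and N4. C7 stands at one end of this chain and carries a methyl group and an acetyl group, with the carbonyl carbon of the acetyl group bonded directly to C7; it bears no hydrogen. N8 stands in the middle with the formal positive charge. N4 stands at the other end with the formal negative charge and has no substituent. The partner `[CH:6]#[CH:1]` is acetylene, in which C6 and C1 are joined by a triple bond and each bears one hydrogen. The methyl and acetyl groups keep all their bonds as drawn, and the carbonyl group stays outside the bond changes.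

C7 is joined to C6 and N4 to C1, so each end of the chain is bonded to one carbon of the alkyne. At the saddle point the reacting atoms form a ring of five atoms, and the carbonyl of the acetyl group is s-trans to the reacting C7-N8 double bond.

The product `CC(=O)[C@:7]1(C)[CH:6]=[CH:1][N:4]=[N:8]1` contains a new five-membered ring with two nitrogens side by side. C7 now bears four different groups: methyl, acetyl, N8 and C6. The formal charges are gone.

Counted from the separated molecules; in this class two molecules meet at the saddle point; all at B3LYP-D3(BJ)/def2-SVP, geometries and harmonic frequencies too, as ideal gases at 298.15 K and 1 atm each. Added here are the changes in zero-point energy and thermal enthalpy and the entropy term, which is minus the temperature times the change in entropy. The barrier goes from 12.8 kcal/mol in electronic energy to 24.5 kcal/mol in free energy: by +11.7 kcal/mol. Two molecules become one unit at the saddle point, so free motion turns into vibration: the entropy term alone comes to +11.6 kcal/mol. Four in five of 227 counted reactions of the class show a correction from +11.6 kcal/mol to +14.4 kcal/mol, median +12.8 kcal/mol; here it lies inside that range. A margin of 1.6 kcal/mol around the electronic barrier plus 12.8 kcal/mol took in at least four in five of these reactions: keep it for a further reaction. Here: 12.8 kcal/mol plus 12.8 kcal/mol makes 25.6 kcal/mol, against 24.5 kcal/mol computed: 1.1 kcal/mol apart, inside the margin.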